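Study notes, to reread later. Start at the reactant end, with the structures and nothing else: `CCOC(=O)[C:4]#[N+:3][O-:6].[CH2:8]=[S:2]>>CCOC(=O)[C:4]1=[N:3][O:6][CH2:8][S:2]1`. The step drawn here, read from left to right, is a 1,3-dipolar cycloaddition of a nitrile oxide to a thiocarbonyl group. Reading the left side: C4 carries the ethyl ester group and is triple-bonded to N3, N3 bears the positive formal charge, and O6, bound to N3, bears the negative one. The other partner is a methylene end, C8, double-bonded to S2. Reading the right side: a five-membered ring runs C4, N3, O6, C8, S2 and back to C4, with no formal charges left, and the ester group hangs on C4 outside the ring. Three ring atoms come from the ester-bearing partner and two from the other. The drawing pairs the ends: C4 goes to S2 and O6 goes to C8, so two bonds form, C4-S2 and O6-C8. N3 stays bonded to C4 and O6 on both sides. Now the drawn orders: C4-N3 is triple on the left and double on the right, and S2-C8 is double on the left and single on the right. The ester group is drawn alike on both sides.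

Two conventions to fix before any numbers. Unless something else is named, barriers are counted from the complex of the two partners and given in electronic energy, in the gas phase, at B3LYP-D3(BJ)/def2-SVP. Also, the bond orders are of Wiberg's kind, in the IAO basis and the charges are IAO charges.

Now the path itself. Watch two pairs of atoms, C4 and S2, and O6 and C8. 2% of the way along the stretch of the path in which the bonds change, the electronic energy at B3LYP-D3(BJ)/def2-SVP in the gas phase lies 1.5 kcal/mol above the complex of the two partners; C4-S2 measures 2.83 Å (bond order 0.06), O6-C8 measures 2.70 Å (0.07). Where does the transition state lie? The transition state lies at 35% of the stretch of the path in which the bonds change. How high does it stand? The calculation gives a barrier of 4.0 kcal/mol in electronic energy above the complex of the two partners at B3LYP-D3(BJ)/def2-SVP in the gas phase. Beside it comes a barrier of 5.8 kcal/mol in electronic energy above the complex of the two partners at ωB97M-V/def2-TZVP//B3LYP-D3(BJ)/def2-SVP in the gas phase. How far have the two forming bonds come at that point? At the transition state the two forming bonds stand, on average, at 22% of their change in bond order; under 40% counts as early and over 60% as late, so it is early; the per cent of the stretch measures something else, the place on the way. The path runs in one stage.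

Back to the same two pairs, C4 and S2, and O6 and C8, at a point past the transition state. 73% of the way along the stretch of the path in which the bonds change, the electronic energy at B3LYP-D3(BJ)/def2-SVP in the gas phase lies 11.7 kcal/mol below the complex of the two partners; C4-S2 measures 2.09 Å (bond order 0.76), O6-C8 measures 1.87 Å (0.65). From the point at 73% of that stretch the energy has 26.6 kcal/mol yet to fall to the minimum at the product end of the path. The step has a reaction energy of -38.3 kcal/mol in electronic energy between the minima at the two ends of the path at B3LYP-D3(BJ)/def2-SVP in the gas phase. For steps of this kind the more reliable ωB97M-V/def2-TZVP puts the reaction energy about 10 kcal/mol lower than B3LYP-D3(BJ)/def2-SVP does, which would make it about -48 kcal/mol for this step.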